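The first reaction is `[H]/[N:1]=[CH:9]/C(O)C[CH:4]([NH2:3])[CH2:2]O>>[H]/[N:3]=[CH:4]/CC(O)[CH:9]([NH2:1])[CH2:2]O`, and the second reaction is `[H]/N=[CH:7]\[NH:11]C/[CH:6]=[N:10]/[H]>>[H]/N=[CH:7]\[NH:10][C@H:6]1C[NH:11]1`. The reactant of the first reaction is an open chain of five carbon atoms. One end of the chain is an imine: C9 bears a double bond to N1, and N1 carries one hydrogen. Next to C9 stands a carbon with a hydroxyl group, then a methylene carbon, then C4. C4 bears an amino group, whose nitrogen is N3, and a hydroxymethyl group, whose carbon is C2. H3 is one of the two hydrogens on N3. The hydroxyl carbon and the methylene carbon between C9 and C4 stay as drawn, and the changes all sit at the two ends of the chain. Two units travel from the C4 end to the C9 end: the hydroxymethyl group and the hydrogen H3. The bond C4-C2 breaks and the new bond C2-C9 forms. The bond N3-H3 breaks and the new bond N1-H3 forms. C4-N3 rises to a double bond, and C9-N1 drops to a single bond. Traced through these changing bonds, C2, C9, N1, H3, N3 and C4 form a ring of six atoms at the transition state. At the end of the step, N3 is an imine nitrogen with one hydrogen, and N1 is the nitrogen of an amino group with two. C9 now bears the amino group and the hydroxymethyl group, the pair that C4 bears at the start. The imine has passed to the other side of the two unchanged carbons: the methylene carbon now stands next to the imine carbon C4, and the hydroxyl carbon next to C9. The level is ωB97M-V/def2-TZVP on geometries from B3LYP-D3(BJ)/def2-SVP in the gas phase throughout; each barrier is counted from the minimum at the reactant end of the path. Temperature 298.15 K; zero-point and thermal terms from a frequency calculation at B3LYP-D3(BJ)/def2-SVP. From electronic energy to free energy, the first reaction's barrier in kcal/mol reads 74.8 (electronic energy), 70.8 (zero-point energy added), 70.3 (enthalpy), 71.4 (free energy, harmonic, 1 atm), 71.4 (free energy, low modes after Grimme, 1 M).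

The reactant of the second reaction is an open chain of six heavy atoms, three of them nitrogen. One end is an amidine unit: C7 bears a double bond to an unlabelled nitrogen with one hydrogen, and a single bond to N11. N11 carries one hydrogen and links C7 to a methylene carbon. That methylene carbon is bonded to C6, and C6 bears a double bond to N10, which carries one hydrogen. C6 and N10 are the imine at the other end of the chain. The bond N11-C6 forms and closes a ring of three atoms: N11, C6 and the methylene carbon. The bond C7-N10 forms and N11-C7 breaks. C6-N10 drops to a single bond. Traced through these changing bonds, N11, C6, N10 and C7 form a ring of four atoms at the transition state. The amidine unit has passed from N11 to N10, and N10 ends up bonded to both C6 and C7. C6 is drawn in the product as a stereocentre, with N11, N10, the methylene carbon and one hydrogen on it. Each hydrogen stays on the atom that carries it at the start. The barrier of the second reaction, kind by kind, in kcal/mol: 76.2 (electronic energy), 74.4 (with zero-point energy), 73.6 (enthalpy), 76.2 (free energy, harmonic, 1 atm), 75.7 (free energy, low modes after Grimme, 1 M). A move of the standard state from 1 atm to 1 M changes neither free-energy barrier: one species goes in and one saddle point comes out in each reaction. Apart from the standard state, the last step moves the first reaction's barrier by 0.0 and the second's by -0.5 kcal/mol: the low modes' treatment after Grimme.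

Both drawings begin with an open chain ending in an imine, and both end with a carbon-nitrogen double bond in the product. The first reaction's product is again an open chain, and the second reaction's product bears a three-membered ring. The first reaction exchanges one carbon-carbon bond for another, while in the second reaction every bond that forms or breaks joins carbon to nitrogen. Two bonds form and two break in the first reaction; two form and one breaks in the second. Hydroxyl groups stand in the first reaction's chain, and the second reaction's drawing is built from carbon, nitrogen and hydrogen alone. Set beside each other, one or more of the bonds that form or break in the first reaction end at a hydrogen atom, in the second reaction none does; both start from one molecule and end as one; the two are paired because their electronic barriers lie within 5.0 kcal/mol, their heavy atoms within three, they share no molecule and are not of one class. In electronic energy the second reaction's barrier is the higher by 1.4 kcal/mol, in free energy (low modes after Grimme, 1 M) by 4.3 kcal/mol: the gap has grown by 2.9 kcal/mol. Zero-point energy gives -2.2, the step to enthalpy +0.3, the step to free energy -1.5 and the last step +0.5 kcal/mol to the first reaction's barrier less the second's; a plus raises the first reaction's barrier against the second's. No other step moves the gap as far as zero-point energy does; among pairs of this kind (a hydrogen at the changing bonds in one reaction alone; both from one molecule to one) chosen as this one is, computed alike, in which one step leads at all, it is that step in 74 of every 100. Adding zero-point energy moves the first reaction's barrier by -4.0 and the second reaction's by -1.8 kcal/mol: the first reaction's step is the lower. The bond N3-H3 sits in the amino group on C4, the carbon that bears the hydroxymethyl group at the start of its reaction. Counted off the drawings, the first reaction has twelve bonds to hydrogen at its start and the second seven. The first reaction has twelve modes above 2,500 cm-1 in the reactant and eleven at the saddle point; the second has seven and seven; in both the first count equals the number of bonds to hydrogen atoms; in the first reaction one bond to hydrogen breaks, N3-H3, and one such mode is missing at the saddle point; in the second reaction none breaks and none is missing. The first reaction's zero-point step has -4.5 from the modes above 2,500 cm-1 and +0.5 kcal/mol from all other modes together, the second's +0.4 and -2.2 kcal/mol: the part of the modes above 2,500 cm-1 is the lower in the first reaction. In this pair, as in 79 of 100 of its kind, the lower zero-point step is that of the reaction with a hydrogen among the atoms whose bonds form or break; here every pair of the kind is counted, whichever step leads, and only the two zero-point steps are compared. The modes above 2,500 cm-1 are the stretches of the bonds to hydrogen; in the first reaction the hydrogen whose bond breaks has no such stretch at the saddle point, and that stretch's zero-point energy comes off the barrier; of the gap of 4.9 kcal/mol that the modes above 2,500 cm-1 put between the two zero-point steps, all other modes together close 2.7 kcal/mol again.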